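`CO[C:5]1=[C:8](F)[CH2:6][O:7][C:4](=O)[CH2:9]1>>CO[C:5]([C:8](F)=[CH2:6])=[CH2:9].O=[C:4]=[O:7]`

`CCC[C:8]1=[C:5](OC)[CH2:9][C:4](=O)[O:7][CH2:6]1>>CCC[C:8]([C:5](OC)=[CH2:9])=[CH2:6].O=[C:4]=[O:7]`

Taken from left to right as drawn, the one reaction is a retro-hetero-Diels-Alder loss of carbon dioxide from a 3,6-dihydro-2-pyranone to a diene and so is the other.

The single change between the two structures is the group on C8: a fluorine atom in the fluoro member, a propyl chain in the propyl member. On the left-hand side of each reaction stands one molecule, a six-membered ring holding one ring oxygen and one carbonyl group. On the right-hand side stand two molecules, an open-chain diene and carbon dioxide. The same bonds change in both members. Two ring bonds break: C9-C4 breaks and C6-O7 breaks. C9-C5 rises to a double bond, C8-C6 rises to a double bond, and C5-C8 drops to a single bond. C9 and C6 are the two methylene ends of the diene, C5 and C8 its inner carbons. O7-C4 rises to a double bond, and C4 with its two oxygens is the carbon dioxide. The changed group stands on C8 on both sides, directly on an atom whose bonds change: C8 belongs to both C5-C8 and C8-C6. C8 is bonded to C6, an end of the broken C6-O7, and lies two bonds from C9, an end of the broken C9-C4.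

The four reaction energies are electronic energies, computed for the gas phase; reactants and products keep the structures optimised at B3LYP-D3(BJ)/def2-SVP, at whichever level their energy is computed; lower means further towards the negative; at 1.0 kcal/mol or less apart, two reaction energies are too close to call; one definition serves both members: right-hand side less left-hand side, taken between the separate, relaxed molecules of the two sides.

The reaction energies at B3LYP-D3(BJ)/def2-SVP are -4.5 kcal/mol (the fluoro member) and 0.6 kcal/mol (the propyl member), so that the fluoro member lies 5.1 kcal/mol lower.

The fluoro member has a reaction energy of -10.7 kcal/mol at B3LYP-D3(BJ)/def2-TZVP, the propyl member one of -5.8 kcal/mol: the fluoro member is lower in reaction energy by 4.9 kcal/mol.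

Run the propyl member's reaction forwards and the fluoro member's backwards, on paper: the energy of that exchange is the propyl member's reaction energy less the fluoro member's.

The step from B3LYP-D3(BJ)/def2-SVP to B3LYP-D3(BJ)/def2-TZVP changes the reaction energy of the fluoro member by -6.2 kcal/mol and that of the propyl member by -6.4 kcal/mol; that takes the difference from +5.1 kcal/mol to +4.9 kcal/mol: a change of 0.2 kcal/mol.

The count for this class covers 387 pairs built from 306 reactions: the median shift of a reaction energy is 6.6 kcal/mol in size, the median change of a difference 0.3 kcal/mol; eight in ten differences change by 0.8 kcal/mol or less; a lower member can be named at B3LYP-D3(BJ)/def2-SVP in 285 pairs: at B3LYP-D3(BJ)/def2-TZVP the same member is lower in 259, the other in none, and the call is too close in 26; that count includes this pair.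

On a further pair from this class, estimate the difference at B3LYP-D3(BJ)/def2-TZVP by the one at B3LYP-D3(BJ)/def2-SVP; eight times out of ten the two lie within 0.8 kcal/mol; the lower member stays the lower in 259 of 285 pairs that can be ranked; for a single reaction energy the median shift is 6.6 kcal/mol, two times the difference's 0.3 kcal/mol or more; what is measured is the change of level, not the error of either level.

This pair's own difference changes by 0.2 kcal/mol between the two settings, within the rule's 0.8 kcal/mol; and the fluoro member keeps the lower reaction energy from B3LYP-D3(BJ)/def2-SVP to B3LYP-D3(BJ)/def2-TZVP.

How often such an estimate holds was counted on some computed cases of the class; for further cases it may hold less often.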